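Start from the drawn reactant, `O=C[C@H:3]1[CH2:6][O:9]1`. It is an epoxide, a three-membered ring made of C3, O9 and C6. C3 carries the aldehyde group and the hydrogen H3. C6 is a plain methylene carbon, bonded to C3 and O9 and to nothing else besides its own hydrogens. The product is drawn as `[CH3:6][O+:9]=[C:3]=C[O-]`, with a formal positive charge on O9 and a formal negative charge on the oxygen that was the aldehyde oxygen.

With the labels in place the whole step reads `O=C[C@@H:3]1[O:9][CH2:6]1>>[O-]C=[C:3]=[O+:9][CH3:6]`. The ring opens at its carbon-carbon side: C3-C6 breaks. H3 changes partners in the same step: C3-H3 breaks and C6-H3 forms, so the methylene carbon ends as a methyl group on O9. C3-O9, drawn single in the epoxide, rises to a double bond in the product, and the aldehyde's carbon-oxygen double bond drops to a single bond. C3 is left with no hydrogen and sits between O9 and the former aldehyde carbon, doubly bonded to each. At the saddle point, three of the four named atoms form a ring, and one of the changing bonds lies outside that ring.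

The saddle point and the two minima beside it were optimised at B3LYP-D3(BJ)/def2-SVP in the gas phase; every other level named below is a single point on those geometries. A chemist who reads a barrier for such a step reads it at some level. How high is this one, and by how much does the value differ when the level is changed? What does the dispersion term contribute?

A convention comes ahead of any value: energies are given in electronic energy at B3LYP-D3(BJ)/def2-SVP in the gas phase, unless something else is named, and a barrier is counted from the minimum at the reactant end of the path.

The dispersion term is taken up at the start of the comparison: at B3LYP-D3(BJ)/def2-SVP, in electronic energy, the D3(BJ) dispersion term moves the barrier, counted from the minimum at the reactant end of the path, by 0.4 kcal/mol, which counts as about the same. Next comes a different level with a different basis set: in electronic energy in the gas phase, the change from B3LYP-D3(BJ)/def2-SVP to M06-2X/def2-TZVP//B3LYP-D3(BJ)/def2-SVP moves the barrier, counted from the minimum at the reactant end of the path, by 0.4 kcal/mol, which counts as about the same. For the remaining level, in electronic energy in the gas phase, the change from B3LYP-D3(BJ)/def2-SVP to ωB97M-V/def2-TZVP//B3LYP-D3(BJ)/def2-SVP lowers the barrier, counted from the minimum at the reactant end of the path, by 1.4 kcal/mol.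

Now the barriers themselves, for the opening of the epoxide with the move of H3 to C6: with the saddle point and the minima on both sides kept as optimised at B3LYP-D3(BJ)/def2-SVP, the barrier in electronic energy above the minimum at the reactant end of the path in the gas phase comes to 78.5 kcal/mol at B3LYP-D3(BJ)/def2-SVP, 78.9 kcal/mol at B3LYP/def2-SVP, 78.9 kcal/mol at M06-2X/def2-TZVP and 77.1 kcal/mol at ωB97M-V/def2-TZVP.

What remains is the energy of the charged product against the epoxide. At the geometry's own level the calculation finds a reaction energy of 43.4 kcal/mol in electronic energy between the minima at the two ends of the path at B3LYP-D3(BJ)/def2-SVP in the gas phase. Leaving out the dispersion term gives a reaction energy of 43.6 kcal/mol in electronic energy between the minima at the two ends of the path at B3LYP/def2-SVP//B3LYP-D3(BJ)/def2-SVP in the gas phase. The next single points yield a reaction energy of 48.2 kcal/mol in electronic energy between the minima at the two ends of the path at M06-2X/def2-TZVP//B3LYP-D3(BJ)/def2-SVP in the gas phase. The series closes with a reaction energy of 45.3 kcal/mol in electronic energy between the minima at the two ends of the path at ωB97M-V/def2-TZVP//B3LYP-D3(BJ)/def2-SVP in the gas phase.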